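What bonds have to be made and broken in the step `[N-:7]=[N+:4]=[O:5].CO[C:9]1=[CH:1]CCCC1>>CO[C@:9]12CCCC[C@H:1]1[N:7]=[N:4][O:5]2`, and what stands on each side of it?

The step drawn here, read from left to right, is a 1,3-dipolar cycloaddition of nitrous oxide to an alkene.

O5-C9 and N7-C1 are the two bonds that have to be made. No atom leaves its partner outright: O5-N4 drops to a single bond, and C9-C1 drops to a single bond. On the left stand two molecules. Nitrous oxide is a chain of three atoms, N7, N4 and O5, drawn with two double bonds, a negative formal charge on the terminal N7 and a positive formal charge on the central N4. The alkene is a six-membered carbon ring with its double bond between C9 and C1. C9 carries a methoxy group and a ring methylene; C1 carries one hydrogen and a ring methylene. On the right stands one neutral molecule with two rings that share C9 and C1. The new ring has five atoms, C9, C1, N7, N4 and O5, with a double bond between N7 and N4. C9 is now bonded to O5, C1, the methoxy oxygen and a ring methylene. C1 is bonded to N7, C9, a ring methylene and its hydrogen. C9 and C1 are each drawn with a defined configuration.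

The energies are electronic, in the gas phase; the geometries come from B3LYP-D3(BJ)/def2-SVP and stay the same at both levels; by reaction energy is meant the difference between the separate, relaxed molecules of the two sides.

For this step the calculation gives a reaction energy of -9.1 kcal/mol at B3LYP-D3(BJ)/def2-SVP and of -15.2 kcal/mol at ωB97M-V/def2-TZVP; the shift is -6.1 kcal/mol.

Over 152 counted steps of this class, the median shift is -5.0 kcal/mol, with eight of ten between -6.2 kcal/mol and -3.9 kcal/mol; this step is among those counted and lies inside that span.

For a further step of this class, the class's rule gives its reaction energy at ωB97M-V/def2-TZVP as the one at B3LYP-D3(BJ)/def2-SVP less 5.0 kcal/mol; the margin is 1.2 kcal/mol, as far as that span reaches from the median; it is the shift's spread that the margin measures: how near either level comes to the true value is another matter.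

Worked on this step, -9.1 kcal/mol less 5.0 kcal/mol makes -14.1 kcal/mol; the calculation at ωB97M-V/def2-TZVP has -15.2 kcal/mol, 1.1 kcal/mol away, inside the margin.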